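Which groups sit on the reacting atoms? The step as drawn is `[CH2:1]=[S+:3][O-:6].CO/[CH:2]=[CH:9]/C=O>>CO[C@@H:2]1[CH2:1][S:3][O:6][C@H:9]1C=O`. As drawn, from left to right, this step is a 1,3-dipolar cycloaddition of a sulfine (a thiocarbonyl oxide) to an alkene.

What does the left side hold? The sulfine has a methylene end, C1, doubly bonded to S3. S3 carries a formal positive charge and is singly bonded to O6, which carries a formal negative charge. The alkene joins C2 to C9 by a double bond. C2 bears a methoxy group and one hydrogen, and C9 bears a formyl group and one hydrogen.

What does the right side hold? One neutral molecule, with a five-membered ring that runs C1, S3, O6, C9, C2. C2 and C9 are stereocentres, each drawn with a defined configuration.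

Which bonds are new, and which are gone? C1-C2 and O6-C9 are new bonds. C1-S3 drops to a single bond, and so does C2-C9. The formal charges on S3 and O6 are gone.

Electronic energies in the gas phase are used throughout; reaction energies are differences between the separate, relaxed molecules of the two sides; one set of geometries, optimised at B3LYP-D3(BJ)/def2-SVP, serves both levels. This step's reaction energy is -33.4 kcal/mol at B3LYP-D3(BJ)/def2-SVP and -15.1 kcal/mol at B3LYP-D3(BJ)/def2-TZVP: the reaction energy shifts by +18.3 kcal/mol. For this class (512 counted steps), the median shift is +18.3 kcal/mol, with eight of ten between +17.3 kcal/mol and +19.8 kcal/mol; this step, one of those counted, lies inside that span. On a further step of the class, add 18.3 kcal/mol to its reaction energy at B3LYP-D3(BJ)/def2-SVP to estimate the one at B3LYP-D3(BJ)/def2-TZVP, give or take 1.5 kcal/mol, as far as that span reaches from the median; such a margin covers the move from one level to the other and says nothing of the error left at the second. Worked on this step, -33.4 kcal/mol plus 18.3 kcal/mol makes -15.1 kcal/mol: the value at B3LYP-D3(BJ)/def2-TZVP, to the tenth.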